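Question: for the shift of the allyl group in `C=CCOc1ccccc1C(F)F` from oxygen to the ring carbon that bears the difluoromethyl group, how high is the climb, what distances separate the reacting atoms at the saddle point, and where along the way does that saddle point lie?

The forecaster could see the two drawn structures, the list of bonds that change, the method and the medium. It could see no energy, no distance and no bond order. The labelled reaction is `FC(F)[c:5]1[c:3]([O:6][CH2:11][CH:2]=[CH2:12])[cH:7][cH:1][cH:8][cH:4]1>>FC(F)[C@:5]1([CH2:12][CH:2]=[CH2:11])[C:3](=[O:6])[CH:7]=[CH:1][CH:8]=[CH:4]1`. Read off the drawing, O6-C11 breaks and C5-C12 forms. The allyl double bond moves over in the same step: C2-C12 drops to a single bond and C11-C2 rises to a double bond. On the ring side C3-O6 rises to a double bond, and the product `[CH2:11]=[CH:2][CH2:12][C@:5]1(C(F)F)[CH:4]=[CH:8][CH:1]=[CH:7][C:3]1=[O:6]` is a cyclohexadienone in which C5 carries four carbon neighbours and no hydrogen. The atoms C5, C3, O6, C11, C2 and C12 make up the six-membered ring of the transition state, which has the chair shape.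

From these structures the forecaster reasoned that the product keeps a ring without its benzene pattern, since C5 has no hydrogen that could move to oxygen afterwards. It therefore expected the product to lie above the reactant in energy. The forecaster argued that the difluoromethyl group on C5 would make the approach of C12 more costly, so that the barrier should exceed that of an ether with a free ortho position. For the geometry, the forecaster thought that the cleavage at oxygen would run ahead of the making of the carbon-carbon bond. It nevertheless expected the breaking bond to be the shorter of the two at the saddle point and the forming bond a little longer. As to position, the costly product side should push the saddle point onward, and the forecaster concluded that it would be central.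

Now the calculation, beginning with geometry. The forming bond starts as a contact between unbonded atoms, and the optimised saddle point has a C5-C12 distance of 2.24 Å at the transition state; the same pair ends at a C5-C12 distance of 1.58 Å at the product end of the path. On this distance, the blind forecast of 2.25 Å for C5-C12 at the transition state was 0.01 Å too long, which counts as a hit. The ether bond is the next to ask about. It sets out from an O6-C11 distance of 1.43 Å at the reactant end of the path and the saddle point shows an O6-C11 distance of 2.15 Å at the transition state. The forecast of 1.95 Å for O6-C11 was 0.20 Å too short.

How far has each bond come by then? A convention is needed here: by bond order is meant the Wiberg bond order in the IAO basis, by charge the IAO charge, at B3LYP-D3(BJ)/def2-SVP. The computed structure has C5-C12 with a bond order of 0.34 at the transition state and O6-C11 with a bond order of 0.28. In terms of progress, C5-C12 has covered 38% of the way to its product bond order, whereas O6-C11 has covered 70% of the way to its product bond order. For the pair, the two forming and breaking bonds have made 54% of their change in bond order on average. With regard to where the saddle point lies, the blind forecast that the transition state would be central holds: this is a central transition state.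

There remains the height of the climb. For what comes next, energies are given in electronic energy at PBE0-D3(BJ)/def2-TZVP//B3LYP-D3(BJ)/def2-SVP in the gas phase, unless something else is named, and a barrier is counted from the reactant at its lowest located minimum. The two sides of the reaction are separated by a 10.4 kcal/mol reaction energy in electronic energy between the separate, relaxed molecules of the two sides at PBE0-D3(BJ)/def2-TZVP//B3LYP-D3(BJ)/def2-SVP in the gas phase. Passing over the chair costs a barrier in electronic energy above the reactant at its lowest located minimum at PBE0-D3(BJ)/def2-TZVP//B3LYP-D3(BJ)/def2-SVP in the gas phase that comes to 35.0 kcal/mol. Set against that value, the blind forecast of 33.0 kcal/mol for the barrier in electronic energy above the reactant at its lowest located minimum at PBE0-D3(BJ)/def2-TZVP//B3LYP-D3(BJ)/def2-SVP in the gas phase was 2.0 kcal/mol too low, which counts as a hit.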